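The drawing: `c1c(onc1C)[C@@H]1CC[C@H](c2ccccc2)[N:4]1C.[Br:2][CH2:5]c1ccc(cc1)F>>Cc1cc([C@@H]2CC[C@H](c3ccccc3)[N@+:4]2(C)[CH2:5]c2ccc(F)cc2)on1.[Br-:2]`. On N4 sit a methyl group and two ring carbons, one bearing a phenyl group and the other a methylisoxazole ring. C5 is a methylene carbon between Br2 and a para-fluorophenyl ring. N4-C5 forms and C5-Br2 breaks. The products are an ammonium cation and bromide.

As drawn, the step is a halide displacement at carbon by a tertiary amine.

From the structures alone, the forecaster reasoned that turning two neutral partners into a cation and an anion would cost energy at the barrier. It expected the benzylic position and the good leaving group to lower the barrier. It expected the groups around N4 to resist the incoming benzyl group. It thought the isoxazole ring would reduce the basicity of N4. The forecaster thought this charge separation would give a late transition state. It expected C5-Br2 to stretch beyond its normal length. It reasoned that the groups around N4 and the benzylic position would keep N4-C5 clearly longer than its final length.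

What do the bonds look like at the saddle point? For scale, the computation shows C5-Br2 measuring 1.96 Å in the path's first minimum and N4-C5 measuring 1.53 Å in the path's last minimum. Next comes N4-C5 at 2.01 Å and C5-Br2 at 2.66 Å at the saddle point. On the forming bond, the forecast of 2.10 Å for N4-C5 proved 0.09 Å too long. The forecast of 2.50 Å for C5-Br2 lay 0.16 Å too short.

Charges and Wiberg bond orders are those of GFN2-xTB. The computation returns an N4-C5 bond order of 0.36 at the saddle point, beside a C5-Br2 bond order of 0.42.

Which partner gives electrons? The substrate has given up charge at the saddle point, and the fluorobenzyl bromide has taken up charge at the transition state.

Now the height of the step. Both energies and geometries were produced by the neural network potential OrbMol v2. The measure is gas-phase electronic energy, from the partners' complex, unless said otherwise. This step carries a 30.9 kcal/mol barrier. The blind guess of 22.0 kcal/mol for the barrier ended up 8.9 kcal/mol too low. The path was traced from one initial conformer. The potential was trained to match ωB97M-V with def2-TZVPD.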